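Question: how does the four-membered ring close between `C[C:5](=[O:7])O` and `C/[CH:9]=[CH:6]/N`, and where along the path does the energy peak?

Start with the groups on the reacting atoms. In the acid, C5 carries a methyl group and a hydroxyl group and is double-bonded to O7. In the second molecule, C6 carries the amino group and C9 carries a methyl group, and the two carbons share a double bond. The product `C[CH:9]1[CH:6](N)[O:7][C:5]1(C)O` is a ring of four atoms. Two new bonds are needed: C5-C9 forms and O7-C6 forms. In the drawn structures C6-C9 drops to a single bond, and C5-O7 drops to a single bond as well.

From these structures the forecaster reasoned that two double bonds closing onto each other would avoid changing at once. It reasoned that the amino group on C6 should push electron density onto C9. The forecaster thought that C9 would therefore attack C5, with negative charge expected on O7 and positive charge expected on C6. Closure of O7 onto C6 was expected only once the carbon-carbon bond had developed, so the forecaster pictured a path in two stages through a single transition state. The forecaster argued that the hydroxyl group on C5 should make this carbon a poorer target and that separated charges would lack support in the given medium. The forecaster held that the nucleophilic strength of C9 should count against this when it guessed the barrier. It expected the transition state to lie roughly midway.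

Two conventions are needed for the walk along the path. For the energies, energies are given in electronic energy at B3LYP-D3(BJ)/def2-SVP in the gas phase, unless something else is named, and a barrier is counted from the complex of the two partners. For the bonds, charges are IAO charges and bond orders are Wiberg bond orders in the IAO basis.

Look at the two forming contacts near the reactant end: 2% into the stretch of the path in which the bonds change, the electronic energy at B3LYP-D3(BJ)/def2-SVP in the gas phase stands at 17.8 kcal/mol above the complex of the two partners; C5-C9 is 2.37 Å long (bond order 0.09), O7-C6 is 2.70 Å long (0.02).

Next, look at the same two contacts close to the top of the profile: 50% into that stretch the energy stands at 48.5 kcal/mol; C5-C9 is 1.69 Å long (bond order 0.71), O7-C6 is 2.34 Å long (0.13).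

Where does the transition state lie? The calculation gives the location directly: the transition state lies at 49% of the stretch of the path in which the bonds change. On its character, the blind forecast that the transition state would be central holds: judged by how far the bond changes have come, the transition state is central.

Do the two new bonds change side by side? At the top, C5-C9 is further along than O7-C6 at the transition state. On the sequence, the blind forecast that C5-C9 would change before O7-C6 along the path holds: along the path O7-C6 lags behind C5-C9. On the form of the path, the forecast that the path would run in two stages does not hold: the path runs in one stage.

How high is the top? The calculation gives a 48.5 kcal/mol barrier in electronic energy above the complex of the two partners at B3LYP-D3(BJ)/def2-SVP in the gas phase. With the second functional on the same geometries it gives a 44.0 kcal/mol barrier in electronic energy above the complex of the two partners at ωB97M-V/def2-TZVP//B3LYP-D3(BJ)/def2-SVP in the gas phase. On the height, the blind forecast of 30.0 kcal/mol for the barrier in electronic energy above the complex of the two partners at B3LYP-D3(BJ)/def2-SVP in the gas phase came out 18.5 kcal/mol too low.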